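Student: What does this step do to the ring, bond by bond: `C[C@H:9]1[C:5](=[O:8])[CH2:2][CH:3]=[C:6]1c1ccccc1>>C/[CH:9]=[C:6](\c1ccccc1)[CH:3]=[CH2:2].[C-:5]#[O+:8]`?

Tutor: Start with the left side, `C[C@H:9]1[C:5](=[O:8])[CH2:2][CH:3]=[C:6]1c1ccccc1`, a ketone with one carbon-carbon double bond in its five-membered ring. The carbonyl carbon C5 has two ring neighbours: C9, which carries a methyl group and a hydrogen, and C2, a methylene carbon. The ring double bond runs from C3, which carries a hydrogen, to C6, which carries a phenyl group, and C6 is joined to C9. As drawn, from left to right, this step is a cheletropic loss of carbon monoxide from a cyclic ketone to a diene. On the right side stand `[CH2:2]=[CH:3]/[C:6](=[CH:9]/C)c1ccccc1`, an open chain running C2, C3, C6, C9 and on to the methyl group, and `[C-:5]#[O+:8]`, carbon monoxide, made of C5 and O8. Two bonds break, C9-C5 and C2-C5, and both are bonds of C5. No new bond joins atoms that were apart on the left side. Between atoms already joined, C9-C6 rises to a double bond and C3-C2 rises to a double bond, while C6-C3 drops to a single bond. C5-O8 rises to a triple bond, drawn with a formal negative charge on C5 and a formal positive charge on O8. C9 is a stereocentre on the left side; on the right it is a double-bond carbon, with its methyl group cis to the phenyl group on C6.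

Each reaction energy is taken between the separate, relaxed molecules of the two sides; both levels are run on one set of geometries, from B3LYP-D3(BJ)/def2-SVP; all energies are electronic energies in the gas phase. The reaction energy of this step is 24.2 kcal/mol at M06-2X/def2-TZVP, 25.4 kcal/mol at ωB97M-V/def2-TZVP: the reaction energy shifts by +1.2 kcal/mol. For this class (454 counted steps), the same change of level shifts the reaction energy by +1.8 kcal/mol in the median, by +1.0 kcal/mol to +2.6 kcal/mol in eight of ten; this step is among those counted and lies inside that span. With a further step of this class in hand, add 1.8 kcal/mol to the value at M06-2X/def2-TZVP, and the result estimates its reaction energy at ωB97M-V/def2-TZVP, usually to within 0.8 kcal/mol, that span's farthest reach from its median; the margin tells how well the one level can stand in for the other in this class, not how accurate either is. Applied to this step, the rule turns 24.2 kcal/mol into 26.0 kcal/mol (plus 1.8 kcal/mol); the calculation at ωB97M-V/def2-TZVP has 25.4 kcal/mol, a gap of 0.6 kcal/mol, inside the margin.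

How often such an estimate holds was counted on some computed cases of the class; for further cases it may hold less often.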